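Let us begin with what the forecaster has in front of it: the two structures, the bonds that change, the level and the medium, and no number from the calculation at all. We put the same drawing on the board: `C/[CH:6]=[N:8]\N.C[N:5](C)[C:9]#N>>C[CH:6]([C:9]#N)[N:8](N)[N:5](C)C`. Partner A is `C[N:5](C)[C:9]#N`, which bears N5 and C9, and partner B is `C/[CH:6]=[N:8]\N`, which bears C6 and N8. Reading the drawing, C9-C6 forms, N5-N8 forms and N5-C9 breaks in the same step, and C6-N8 drops to a single bond. The methyl group stays on C6, the amino group stays on N8, and the two methyl groups stay on N5. The reacting atoms C6, N8, N5 and C9 make a ring of four atoms.

The forecaster reasoned that no proton would move and, mistakenly, that no lone pair could relay charge; in fact the lone pair of the amino group on N8 is conjugated with the C6-N8 double bond and can donate into it. It thought the four-membered arrangement would give poor overlap for the migrating nitrogen. The forecaster judged the carbon-carbon bond to be the easy part, and it judged the transfer of N5 to be the hard part. It argued that N5 would be strongly conjugated with the cyano group, with a short and strong bond to C9. It reasoned that N5 would have to leave that carbon while bonding to a nitrogen that would be losing its double bond. The forecaster thought a new nitrogen-nitrogen single bond would return little against the cost of the conjugated bond and the double bond. It concluded that the transition state would be late, with N5-C9 largely broken and N5-N8 already fairly advanced. It expected N5-C9 to be stretched beyond a normal single bond. It guessed a barrier of the height it judged typical for a four-center exchange without acid or base assistance. It also guessed a length for each of those two bonds.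

Let us turn to the calculation and take the energy of the climb. The level is ωB97M-V/def2-TZVP//B3LYP-D3(BJ)/def2-SVP in the gas phase and the energies are given in electronic energy, unless something else is named; a barrier is counted from the separated molecules. We split the climb by partner: the 51.8 kcal/mol of electronic energy to distort partner A, the 32.4 kcal/mol of electronic energy to distort partner B and the electronic interaction energy of -31.2 kcal/mol between them add up to the barrier of 53.0 kcal/mol in electronic energy above the separated molecules at B3LYP-D3(BJ)/def2-SVP in the gas phase. The electronic distortion energy of partner B at B3LYP-D3(BJ)/def2-SVP in the gas phase, 32.4 kcal/mol, is smaller than that of partner A, 51.8 kcal/mol. Our reference figure for the climb is a 60.9 kcal/mol barrier in electronic energy above the separated molecules at ωB97M-V/def2-TZVP//B3LYP-D3(BJ)/def2-SVP in the gas phase. The blind forecast of 48.0 kcal/mol for the barrier in electronic energy above the separated molecules at ωB97M-V/def2-TZVP//B3LYP-D3(BJ)/def2-SVP in the gas phase lies 12.9 kcal/mol under the calculated value.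

On to the geometry. The optimised structure carries a single imaginary frequency of 413i cm-1, and the path runs in one stage. For the new bond between the two nitrogens we read N5-N8 at 1.41 Å at the product end of the path and N5-N8 at 2.04 Å at the transition state. The forecast of 1.75 Å for N5-N8 is 0.29 Å shorter than the calculated value. Next comes N5-C9 at 1.33 Å at the reactant end of the path, set beside N5-C9 at 1.60 Å at the transition state. Regarding N5-C9, the forecast of 1.95 Å for N5-C9 is 0.35 Å longer than the calculated value. The remaining new bond shows C9-C6 at 1.48 Å at the product end of the path and C9-C6 at 1.56 Å at the transition state.

One convention goes on the board. By bond order is meant the Wiberg bond order in the IAO basis, by charge the IAO charge, at B3LYP-D3(BJ)/def2-SVP. How far has each bond travelled along its change? C9-C6 has made 85% of its change in bond order at the transition state. For the two bonds at N5, N5-N8 has made 47% of its change in bond order, and N5-C9 has made 43% of its change in bond order. The three forming and breaking bonds have made 59% of their change in bond order on average, and the calculation adds a synchronicity of 0.77 at the transition state. The blind forecast that the transition state would be late does not hold: this is a central transition state.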